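Which bonds have to be made and broken in `C[Si](C)(C)C[C@H:4]([CH:8]=[CH2:7])[O:9][C:1]#[N:5]>>C[Si](C)(C)C/[CH:4]=[CH:8]\[CH2:7][N:5]=[C:1]=[O:9]`? You have to make N5-C7 and break O9-C4. As drawn, from left to right, this step is a [3,3]-sigmatropic rearrangement of an allylic cyanate or thiocyanate to an isocyanate or isothiocyanate.

Start with the reactant. What sits at C4? It carries four different things: a hydrogen, O9, the vinyl carbon C8, and a methylene carbon bearing the trimethylsilyl group. That makes C4 a stereocentre as drawn. The silicon stands one carbon away from C4, outside the set of reacting atoms. And what does O9 carry? It links C4 to C1, the carbon of the cyano group, and C1 is joined to N5 by a triple bond. At the other end of the vinyl group you find C7, a terminal methylene carbon with no bond to N5 in the drawing.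

Now count the changes. N5-C7 forms and O9-C4 breaks, and four other bonds change their order. C1-O9 rises to a double bond. C4-C8 rises to a double bond. N5-C1 drops to a double bond. C8-C7 drops to a single bond. Which atoms take part? At the saddle point, C4, C8, C7, N5, C1 and O9 form a ring of six atoms.

What do you have at the end? The product holds a new isocyanate group on a methylene carbon, and C4 is a stereocentre no more. It now bears a hydrogen, the silylmethyl group and a double bond to C8, and this double bond is drawn cis.

Electronic energies in the gas phase, barriers from the reactant at its lowest located minimum; both levels on geometries from B3LYP-D3(BJ)/def2-SVP. This step's barrier reads 11.9 kcal/mol at B3LYP-D3(BJ)/def2-SVP and 16.8 kcal/mol at ωB97M-V/def2-TZVP, a move by +4.9 kcal/mol. Among the 165 steps of its class computed alike the median move is +5.1 kcal/mol; between +4.1 kcal/mol and +6.9 kcal/mol lie eight of ten: this step lies inside that span. For a next step of this class computed alike: add the class's median to the barrier at B3LYP-D3(BJ)/def2-SVP and allow for 1.8 kcal/mol: so near the sum came to the barrier at ωB97M-V/def2-TZVP in eight of ten or more of these steps. Tried on this step: 17.0 kcal/mol expected, 16.8 kcal/mol found at ωB97M-V/def2-TZVP: off by 0.2 kcal/mol, inside the allowance.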